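`N#C[C@@H:8]([OH:9])[CH:2]=[O:3]`

Start with the ring in which the bonds change. At the saddle point the reacting atoms form a ring of six atoms: C8, H8, C2, O3, H9 and O9. Trace it on the labelled reaction, `N#C[C@@H:8]([OH:9])[CH:2]=[O:3]>>N#C[C:8](=[O:9])[CH2:2][OH:3]`. In the reactant `N#C[C@@H:8]([OH:9])[CH:2]=[O:3]` the carbon C8 carries a cyano group, the hydrogen H8 and the hydroxyl oxygen O9, which holds H9. Next to C8 sits the aldehyde carbon C2 with its oxygen O3.

What has to happen to reach `N#C[C:8](=[O:9])[CH2:2][OH:3]`? Two hydrogens change places. C8-H8 breaks and C2-H8 forms: one hydrogen passes from carbon to the neighbouring carbon. O9-H9 breaks and O3-H9 forms: the other hydrogen passes from oxygen to oxygen. The skeleton adjusts around them. O9-C8 rises to a double bond, and C2-O3 drops to a single bond. You end with a ketone beside the cyano group and a hydroxymethyl group where the aldehyde stood. The carbonyl group and the hydroxyl group have swapped carbons, all in the same step.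

Now you need energies, and an energy always belongs to a convention. Here it is: barriers are counted from the minimum at the reactant end of the path; unless something else is named they are given in electronic energy, in the gas phase, at B3LYP-D3(BJ)/def2-SVP. The saddle point and the minima on both sides were optimised at that level, and every other level is a single point on those geometries.

How high is the climb when four bonds to hydrogen are reorganised in one ring? The calculation gives a barrier of 42.8 kcal/mol in electronic energy above the minimum at the reactant end of the path at B3LYP-D3(BJ)/def2-SVP in the gas phase. And how do the two ends of the path compare? The calculation gives a reaction energy of -1.1 kcal/mol in electronic energy between the minima at the two ends of the path at B3LYP-D3(BJ)/def2-SVP in the gas phase.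

What does the number do when you keep the functional and the basis set and leave out the dispersion term? The calculation gives a barrier of 42.7 kcal/mol in electronic energy above the minimum at the reactant end of the path at B3LYP/def2-SVP//B3LYP-D3(BJ)/def2-SVP in the gas phase, with a reaction energy of -1.3 kcal/mol in electronic energy between the minima at the two ends of the path at B3LYP/def2-SVP//B3LYP-D3(BJ)/def2-SVP in the gas phase. As for the shift, going from B3LYP-D3(BJ)/def2-SVP to B3LYP/def2-SVP//B3LYP-D3(BJ)/def2-SVP, in electronic energy in the gas phase, moves the barrier, counted from the minimum at the reactant end of the path, by 0.1 kcal/mol, which counts as about the same.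

Now change both the functional and the basis set. What comes out for the same saddle point? The calculation gives a barrier of 47.4 kcal/mol in electronic energy above the minimum at the reactant end of the path at ωB97M-V/def2-TZVP//B3LYP-D3(BJ)/def2-SVP in the gas phase. Beside it stands a reaction energy of -0.3 kcal/mol in electronic energy between the minima at the two ends of the path at ωB97M-V/def2-TZVP//B3LYP-D3(BJ)/def2-SVP in the gas phase. Set against the geometry's own level, going from B3LYP-D3(BJ)/def2-SVP to ωB97M-V/def2-TZVP//B3LYP-D3(BJ)/def2-SVP, in electronic energy in the gas phase, raises the barrier, counted from the minimum at the reactant end of the path, by 4.6 kcal/mol.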